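`[N-:8]=[N+:3]=[O:6].CC(=O)O[C:2]1=[CH:7]CCC1`

Two bonds have to be made, O6-C7 and N8-C2, and no bond of the drawn structures is broken outright. The partners are `[N-:8]=[N+:3]=[O:6]`, a chain of three atoms with N3 in the middle, and `CC(=O)O[C:2]1=[CH:7]CCC1`, a five-membered carbocycle in which C2 carries the acetate oxygen and C7 carries a hydrogen. In the product `CC(=O)O[C@:2]12CCC[C@H:7]1[O:6][N:3]=[N:8]2` the oxygen end O6 is attached to C7 and the nitrogen end N8 is attached to C2. A second five-membered ring, made of C2, C7, O6, N3 and N8, now shares the C7-C2 edge with the carbocycle. As drawn, C7-C2 drops to a single bond and O6-N3 drops to a single bond, while N3 and N8 are still joined by a double bond in the new ring. The formal charges on N8 and N3 in the three-atom partner are gone in the product. At the transition state the reacting atoms form a ring of five atoms.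

Several things are open once the structures have been read. How long are the two new bonds at successive points of the path, and what does each point cost in energy? Where on the path does the transition state lie? Do the bond changes come in a single sweep or in separate phases? How high is the barrier?

Two conventions are needed to follow the path. On the bonding side, bond orders are Wiberg bond orders in the IAO basis. On the energy side, energies are given in electronic energy at B3LYP-D3(BJ)/def2-SVP in the gas phase, unless something else is named, and a barrier is counted from the complex of the two partners.

The place to look near the reactant end is the pair of contacts between the ends of the three-atom chain and the two alkene carbons: at 24% of the stretch of the path in which the bonds change the electronic energy at B3LYP-D3(BJ)/def2-SVP in the gas phase is 25.1 kcal/mol above the complex of the two partners, with O6-C7 at 2.24 Å (bond order 0.17), N8-C2 at 2.22 Å (0.20). The next matter is the position of the saddle point, and the calculation finds that the transition state lies at 42% of the stretch of the path in which the bonds change. Judged by how far the bond changes have come, the transition state is early. The height of this saddle point comes out as a barrier of 28.3 kcal/mol in electronic energy above the complex of the two partners at B3LYP-D3(BJ)/def2-SVP in the gas phase. A single-point energy on the same geometry gives a barrier of 32.0 kcal/mol in electronic energy above the complex of the two partners at ωB97M-V/def2-TZVP//B3LYP-D3(BJ)/def2-SVP in the gas phase.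

Beyond the saddle point the question is how each new bond proceeds toward its final value. For the oxygen end, O6-C7 reaches half of its change at 54% of the stretch of the path in which the bonds change. For the nitrogen end, N8-C2 reaches half of its change at 49% of that stretch. As to the overall form of the process, along the path the bonds change in one stage.

What remains is the product end of the path, where the new heterocycle is to be inspected at the same two contacts, now as ring bonds beside the acetate-bearing carbon C2 and the hydrogen-bearing carbon C7: at 96% of the stretch of the path in which the bonds change the electronic energy at B3LYP-D3(BJ)/def2-SVP in the gas phase is 1.2 kcal/mol below the complex of the two partners, with O6-C7 at 1.57 Å (bond order 0.84), N8-C2 at 1.56 Å (0.90).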